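Both molecules are five-membered rings with a methyl group on the nitrogen: `CN1[CH2:4][CH:3]=[C:8](Cl)[CH2:5]1` and `CN1[CH2:4][CH:3]=[CH:8][CH2:5]1`. The nitrogen is bonded to C4 and C5, the two saturated ring carbons, and the double bond of the ring joins C3 to C8. C3 is bonded to C4, and C8 is bonded to C5. The one change stands on C8: the chloro member has a chlorine there, the hydrogen member a hydrogen. The two hydrogens that leave are H4 on C4 and H5 on C5. In the same step H4-C4 breaks, C5-H5 breaks and H4-H5 forms. No hydrogen leaves C8, and C8 is bonded to C5, which gives up H5.

The forecaster reasoned that chlorine would draw electron density from the double bond between C3 and C8. The forecaster reasoned that this polarized bond would be a better acceptor for the electron pair released from C5-H5. The forecaster argued that the lone pairs of chlorine would donate weakly into the developing ring. Both effects were expected to ease the hydrogen transfer for the chloro member. The forecaster concluded that the chloro member would have the lower barrier and that a gap of definite size would separate the two members.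

Unless something else is named, an energy here is an electronic energy at ωB97M-V/def2-TZVP on geometries from B3LYP-D3(BJ)/def2-SVP in the gas phase, and a barrier is counted from the reactant at its lowest located minimum. The blind forecast that the chloro member would have the lower barrier does not hold: the barrier in electronic energy above the reactant at its lowest located minimum at ωB97M-V/def2-TZVP//B3LYP-D3(BJ)/def2-SVP in the gas phase for the hydrogen member, 47.4 kcal/mol, is lower than that for the chloro member, 49.3 kcal/mol. The blind forecast of 1.5 kcal/mol for the gap by which the chloro member would lie below the other, both barriers taken in electronic energy above the reactant at its lowest located minimum at ωB97M-V/def2-TZVP//B3LYP-D3(BJ)/def2-SVP in the gas phase, came out 3.4 kcal/mol too large. Going from the hydrogen member to the chloro member, the barrier in electronic energy above the reactant at its lowest located minimum at ωB97M-V/def2-TZVP//B3LYP-D3(BJ)/def2-SVP in the gas phase of the chloro member lies 1.9 kcal/mol above that of the hydrogen member.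

Next come the two transition states. By bond order is meant the Wiberg bond order in the IAO basis, by charge the IAO charge, at B3LYP-D3(BJ)/def2-SVP. The group stands on C8, one bond from C5. The next bond to ask about is C5-H5, and with it H4-C4. H4-C4 at the transition state of the chloro member, 1.51 Å, and C5-H5, 1.50 Å, are about the same, and H4-C4 at the transition state of the hydrogen member, 1.50 Å, and C5-H5, 1.50 Å, are about the same. As for progress along these bonds, at the transition state of the chloro member, H4-C4 and C5-H5 are about equally far along, and at the transition state of the hydrogen member, C5-H5 and H4-C4 are about equally far along. Along the path, the transition state is central in both members. And H4-H5, the bond that forms, and the charges on the reacting atoms? The two members are about the same in the H4-H5 distance, the H4-C4 distance, the C5-H5 distance, the charge on H4, the charge on C4, the charge on C5 and the charge on H5, all at the transition state.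

The step ends in dihydrogen and `Cn1ccc(Cl)c1` for the chloro member, and in dihydrogen and `Cn1cccc1` for the hydrogen member. For this end of the step, the reaction energy in electronic energy between the separate, relaxed molecules of the two sides at ωB97M-V/def2-TZVP//B3LYP-D3(BJ)/def2-SVP in the gas phase for the chloro member, 7.7 kcal/mol, is higher than that for the hydrogen member, 5.3 kcal/mol. For the two barriers at the geometry level, the barrier in electronic energy above the reactant at its lowest located minimum at B3LYP-D3(BJ)/def2-SVP in the gas phase for the hydrogen member, 45.2 kcal/mol, is lower than that for the chloro member, 46.9 kcal/mol.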